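The opening thought on seeing `C[C:7](C)=[C:4](/[C:3](N)=C/O)[NH2:1]>>C[C:7](C)([C-:4]=[NH2+:1])/[C:3](N)=C/O` is a shift of a carbon group across a carbon-carbon double bond. C3 carries an amino group and is double-bonded to a carbon that bears a hydroxyl group. At the start C3 is bonded to C4. C4 carries the nitrogen N1 and is double-bonded to C7, and C7 carries two methyl groups. In the drawn product C3 is bonded to C7 instead, so C4-C3 is lost and C3-C7 is the new bond. C4-C7 drops to a single bond and C4-N1 rises to a double bond, with a formal negative charge on C4 and a formal positive charge on N1. C7 ends up as a saturated carbon with four carbon neighbours.

The forecaster judged the product to be a zwitterion of much higher energy than the conjugated enamine at the start. It reasoned that the step would therefore be strongly uphill, and it concluded that the transition state would lie late. The forecaster pictured a bridged arrangement of three atoms, with C3 partly bonded to both C4 and C7. It thought that C3 should bridge through its p orbital, and that the amino group on C3 should feed electron density into the bridge. The forecaster expected help of that kind to lower the barrier somewhat. Against that help the forecaster argued that the real cost would be turning a stable enamine into a localized carbanion and iminium pair. It reasoned that nothing in the molecule would spread the negative charge on C4 beyond the neighbouring nitrogen, and it concluded that this cost would fix the height of the barrier.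

For the geometry, a late bridged structure should have the forming C3-C7 bond somewhat shorter than the breaking C4-C3 bond. The breaking bond should already be stretched from its single-bond length, and the forming bond should still be short of a normal single bond.

So what does the shift cost? Turning to the calculation, the level is M06-2X/def2-TZVP//B3LYP-D3(BJ)/def2-SVP in the gas phase and the energies are given in electronic energy, unless something else is named; a barrier is counted from the minimum at the reactant end of the path. The step has a single imaginary frequency of 438i cm-1, and along the path the bonds change in one stage. The overall energy balance of the step is a reaction energy in electronic energy between the minima at the two ends of the path at M06-2X/def2-TZVP//B3LYP-D3(BJ)/def2-SVP in the gas phase that comes to 35.3 kcal/mol. For the climb itself the calculation has a barrier of 70.0 kcal/mol in electronic energy above the minimum at the reactant end of the path at M06-2X/def2-TZVP//B3LYP-D3(BJ)/def2-SVP in the gas phase. The blind forecast of 55.0 kcal/mol for the barrier in electronic energy above the minimum at the reactant end of the path at M06-2X/def2-TZVP//B3LYP-D3(BJ)/def2-SVP in the gas phase lies 15.0 kcal/mol under the calculated value.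

Next, the two bonds that carry the shift, starting with the new one. The forming bond runs toward a C3-C7 distance of 1.53 Å at the product end of the path and passes through a C3-C7 distance of 1.82 Å at the transition state. The forecast of 1.95 Å for C3-C7 is 0.13 Å longer than the calculated value and counts as a hit. The breaking bond starts from a C4-C3 distance of 1.48 Å at the reactant end of the path and reaches a C4-C3 distance of 1.67 Å at the transition state. The forecast of 2.05 Å for C4-C3 is 0.38 Å longer than the calculated value. Side by side, C3-C7 at the transition state, 1.82 Å, is longer than C4-C3, 1.67 Å. The forecast that the forming bond would be shorter than the breaking bond does not hold.

Lengths are what a chemist pictures, but how far has each bond really come? For that question, bond orders are Wiberg bond orders in the IAO basis and charges are IAO charges, at B3LYP-D3(BJ)/def2-SVP. The two bonds of the shift come out as C3-C7 with a bond order of 0.51 at the transition state and C4-C3 with a bond order of 0.69. Beside them stand C4-N1 with a bond order of 1.17 and C4-C7 with a bond order of 1.25.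

Charges on the three carbons come next, each read at both places on the path. The calculation pairs C4 with a charge of 0.08 e at the reactant end of the path with C4 with a charge of -0.18 e at the transition state. Then comes C3 with a charge of 0.05 e at the reactant end of the path beside C3 with a charge of 0.10 e at the transition state. The third carbon has C7 with a charge of -0.05 e at the reactant end of the path beside C7 with a charge of 0.10 e at the transition state.

What about the motion along the path itself? In that vibration, C3-C7 makes up 64% of the stretching of the two forming and breaking bonds in the imaginary mode, and C4-C3 makes up 36% of the stretching of the two forming and breaking bonds in the imaginary mode. Put as progress, C3-C7 stands at 52% of its change in bond order at the transition state, and C4-C3 stands at 33% of its change in bond order. At the transition state, C4-C3 is less advanced than C3-C7. The computed structure also has a synchronicity of 0.78 at the transition state. On average the two forming and breaking bonds stand at 43% of their change in bond order at the transition state. The blind forecast that the transition state would be late does not hold: the transition state is central.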